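Question: for the rearrangement `CN(C)[C:6](=[CH2:9])[O:5][CH2:3]/[CH:1]=[CH:8]/C(F)F>>CN(C)[C:6]([CH2:9][C@@H:8](C(F)F)[CH:1]=[CH2:3])=[O:5]`, follow the path from reactant to product and say where the transition state lies and how high the barrier is.

The bonds change within a ring of six reacting atoms, which in the transition state has the chair shape: C9, C6, O5, C3, C1 and C8. In the reactant `CN(C)[C:6](=[CH2:9])[O:5][CH2:3]/[CH:1]=[CH:8]/C(F)F` five links of this ring are already there. C9 is a terminal methylene carbon, doubly bonded to C6. C6 carries the dimethylamino group and is singly bonded to O5. O5 is tied to the methylene carbon C3, and C3 is joined to C1, which is doubly bonded to C8. C8 bears the difluoromethyl group. The sixth link is missing in the reactant, and it is present in the product `CN(C)[C:6]([CH2:9][C@@H:8](C(F)F)[CH:1]=[CH2:3])=[O:5]`.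

Reading the two structures side by side gives the list of changes. C9-C8 forms. O5-C3 breaks. C6-O5 rises to a double bond and becomes the carbonyl of an amide. C3-C1 rises to a double bond and becomes a terminal vinyl group. C9-C6 drops to a single bond, and C1-C8 drops to a single bond as well. C8 ends up with four different neighbours and is a stereocentre in the product.

Three things are open. Does the path pass through an intermediate? Where on the path does the transition state lie? How high is the barrier?

Two conventions are needed. For the bonds, bond orders are Wiberg bond orders in the IAO basis and charges are IAO charges. For the energies, energies are given in electronic energy at B3LYP-D3(BJ)/def2-SVP in the gas phase, unless something else is named, and a barrier is counted from the minimum at the reactant end of the path.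

On the question of an intermediate, the path has a single stage.

The quantities to watch along the path are the distance between the two carbon ends C9 and C8 and the length of the link from O5 to C3. On the way up, at 27% of the stretch of the path in which the bonds change the electronic energy at B3LYP-D3(BJ)/def2-SVP in the gas phase is 15.4 kcal/mol above the minimum at the reactant end of the path, with C9-C8 at 2.46 Å (bond order 0.16), O5-C3 at 1.63 Å (0.73).

Where is the top? According to the calculation, the transition state comes at 41% of the stretch of the path in which the bonds change, and judged by how far the bond changes have come, the transition state is early.

How do the two bonds stand in the middle of the stretch? In the calculation O5-C3 is half changed at 44% of the stretch of the path in which the bonds change, and C9-C8 is half changed at 54% of that stretch. Between these two marks, at 51% of the stretch of the path in which the bonds change the electronic energy at B3LYP-D3(BJ)/def2-SVP in the gas phase is 16.9 kcal/mol above the minimum at the reactant end of the path, with C9-C8 at 2.25 Å (bond order 0.44), O5-C3 at 1.93 Å (0.36).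

What remains is the height of the top. The path itself has a barrier in electronic energy above the minimum at the reactant end of the path at B3LYP-D3(BJ)/def2-SVP in the gas phase that comes to 18.6 kcal/mol. Single-point energies on the same geometries yield a barrier in electronic energy above the minimum at the reactant end of the path at ωB97M-V/def2-TZVP//B3LYP-D3(BJ)/def2-SVP in the gas phase that comes to 24.0 kcal/mol.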